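`[CH:7]#[CH:3].Cl[B:9](c1ccccc1)[Cl:6]`

Each carbon of the triple bond in acetylene, C7 and C3, carries one hydrogen atom, and the boron atom B9 of dichloro(phenyl)borane carries a phenyl ring and two chlorine atoms, one of them labelled Cl6: `[CH:7]#[CH:3].Cl[B:9](c1ccccc1)[Cl:6]>>Cl[B:9](c1ccccc1)/[CH:7]=[CH:3]\[Cl:6]`. The step drawn here, read from left to right, is a haloboration of an alkyne, boron and the halogen adding to one side over four centres. The left side holds two molecules: acetylene, a two-carbon hydrocarbon with no substituent, and the borane, in which boron has three neighbours. The right side holds one molecule, an alkenylborane whose two alkene carbons are the two alkyne carbons of the left side. Neither side carries a formal charge. The four centres of the step are C7, C3, B9 and Cl6. Two bonds are new on the product side: C7-B9 forms between boron and one alkyne carbon, and C3-Cl6 forms between the other alkyne carbon and the labelled chlorine atom. One bond is gone: B9-Cl6 breaks, and Cl6 has passed from boron to carbon. The triple bond C7-C3 drops to a double bond. Across that double bond, B9 on C7 and Cl6 on C3 stand cis as drawn. Boron has three neighbours on the product side as well, with the alkenyl carbon C7 in the place that Cl6 held. Both reaction energies are taken between the separate, relaxed molecules of the two sides, the reactant side's energy being taken off the product side's; throughout this class two molecules become one; geometries, harmonic frequencies and energies are all computed at B3LYP-D3(BJ)/def2-SVP in the gas phase. For this step the calculation gives a reaction energy of -20.0 kcal/mol in electronic energy and of -16.7 kcal/mol with zero-point energy: its correction is +3.3 kcal/mol. The correction is a change in zero-point energy, the energy that every vibration keeps even at absolute zero: where two molecules join, part of their translation and rotation turns into new vibrations, which add to the product side's zero-point energy. Over 22,029 computed steps of every class in which two molecules become one (up to 28 non-hydrogen atoms), the correction has a median of +4.5 kcal/mol, and four in five lie between +3.4 kcal/mol and +5.6 kcal/mol; for a similar step of a class not counted here: add 4.5 kcal/mol to its electronic reaction energy; margin 1.1 kcal/mol. That margin comes from the classes counted, most of them cycloadditions, and holds less often outside them. The 62 steps counted for this class have their median correction at +2.7 kcal/mol, and four in five of the corrections lie between +2.4 kcal/mol and +3.1 kcal/mol; the step told here stands over that range. Knowing the class sharpens the estimate: add 2.7 kcal/mol to the electronic reaction energy of a further step to reach the one with zero-point energy, margin 0.4 kcal/mol, that range's farthest reach from its median; such a margin covers the correction alone and says nothing of how accurate either reaction energy is. This step by the coarser rule: -15.5 kcal/mol, against -16.7 kcal/mol from the calculation, a gap of 1.2 kcal/mol, outside that rule's margin of 1.1 kcal/mol. The class's rule yields -20.0 kcal/mol plus 2.7 kcal/mol, that is -17.3 kcal/mol, and leaves 0.6 kcal/mol to the computed -16.7 kcal/mol: outside the class's margin of 0.4 kcal/mol; of the two the class's rule lands nearer.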